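In `COC(=O)[N-:3]/[N+:6](C)=[N:7]/C.O=[N+]([O-])[CH:5]=[CH2:9]>>COC(=O)[N:3]1[N:6](C)[N:7](C)[C@@H:5]([N+](=O)[O-])[CH2:9]1` two bonds have to be made, N7-C5 and N3-C9. Nothing leaves either partner. N7-N6 drops to a single bond, and C5-C9 drops to a single bond. N6-N3 is drawn as a single bond on each side of the arrow. The step drawn here, read from left to right, is a 1,3-dipolar cycloaddition of an azimine to an alkene.

The azimine `C/[N:7]=[N+:6](\C)[N-:3]C(=O)OC` is a chain of three nitrogens, N3, N6 and N7. N3 carries the ester group and a formal negative charge; N6 carries a methyl group and a formal positive charge; N7 carries the second methyl group and is joined to N6 by the drawn double bond. The alkene `[CH2:9]=[CH:5][N+](=O)[O-]` has the nitro group on C5, and C9 is its methylene end. The chain ends N3 and N7 are the atoms that take up the new bonds: N3 goes to C9 and N7 goes to C5. These two links close the ring of `COC(=O)[N:3]1[CH2:9][C@H:5]([N+](=O)[O-])[N:7](C)[N:6]1C`, which holds five atoms: N3, N6, N7, C5 and C9. There N6 and N7 each bear a methyl group, N3 keeps the ester group, C5 keeps the nitro group, and the formal charges on N3 and N6 are gone. C5 is a stereocentre in the drawing. The path followed in the calculation runs through an endo transition state, with the nitro group as the reference, in which the reacting atoms form a ring of five atoms.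

The energies and bond orders along this path need a convention. Unless the sentence names something else, read every energy as electronic energy at B3LYP-D3(BJ)/def2-SVP in the gas phase and every barrier as measured from the complex of the two partners. Likewise, by bond order is meant the Wiberg bond order in the IAO basis, by charge the IAO charge. The atoms to look at are N3 and C9, then N7 and C5. 26% into the stretch of the path in which the bonds change, the electronic energy at B3LYP-D3(BJ)/def2-SVP in the gas phase stands at 6.8 kcal/mol above the complex of the two partners; N7-C5 is 2.53 Å long (bond order 0.14), N3-C9 is 2.12 Å long (0.30).

Where does the transition state lie? The transition state lies at 36% of the stretch of the path in which the bonds change. The calculation puts the cost of reaching it at an 8.0 kcal/mol barrier at B3LYP-D3(BJ)/def2-SVP in the gas phase, in electronic energy, above the complex of the two partners. Beside that figure stands an 11.3 kcal/mol barrier at ωB97M-V/def2-TZVP//B3LYP-D3(BJ)/def2-SVP in the gas phase, in electronic energy, above the complex of the two partners. Which of the two new bonds has come further at that saddle point? At the transition state, N7-C5 is less advanced than N3-C9. And how does the saddle point rate, early or late? Early or late is judged here by the bond orders: on average the two forming bonds have come 33% of their way at the transition state (early under 40%, late over 60%), which makes it early; the place on the way, in per cent of the stretch, is a second measure.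

Do N3-C9 and N7-C5 change together, or one after the other? Along the path N7-C5 lags behind N3-C9. N3-C9 reaches half of its change at 38% of the stretch of the path in which the bonds change, while N7-C5 reaches half of its change at 69% of that stretch. The path has a single stage.

The pair N7 and C5 comes next, with N3 and C9 beside it. 74% into the stretch of the path in which the bonds change, the electronic energy at B3LYP-D3(BJ)/def2-SVP in the gas phase stands at 2.9 kcal/mol below the complex of the two partners; N7-C5 is 1.97 Å long (bond order 0.61), N3-C9 is 1.53 Å long (0.90). From the point at 74% of that stretch the energy has 27.8 kcal/mol yet to fall to the minimum at the product end of the path. The whole step comes out at a reaction energy of -30.7 kcal/mol at B3LYP-D3(BJ)/def2-SVP in the gas phase, in electronic energy, between the minima at the two ends of the path.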